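The forecaster could see the structures and the list of bonds that change; it saw no energy and no distance from the calculation. The step as drawn is `Oc1c([cH:3][cH:1][c:6](N/N=C2\C(N(c3ccccc3)N=C2C)=O)c1)C(=O)O.[C:7](F)(F)F>>N1(C(=O)/C(C(C)=N1)=N\N[C:6]1[C@H:1]([C:7](F)(F)F)[CH:3]C(=C(O)C=1)C(O)=O)c1ccccc1`. C7 is the carbon of the trifluoromethyl radical, and the one new bond in the drawing is C1-C7. C1 is a ring carbon with one hydrogen, bonded to C3 and C6. C6 carries the nitrogen of the side chain, and the same ring also bears a hydroxyl group and a carboxylic acid group. In the product, C1-C3 and C6-C1 drop to single bonds.

In kind, the step is an addition of a small carbon radical to a ring carbon of a six-membered aromatic ring.

The forecaster reasoned that the electron-poor radical would seek an electron-rich ring position. It thought that the nitrogen on C6 would push electron density into the ring and raise it at C1. The forecaster judged that the hydroxyl group would add further donation. It argued that the acid group would do no direct harm at C1. The forecaster expected charge to pass from the ring to the incoming radical at the saddle point. It reasoned that the donors on this ring should bring the barrier below that of the same radical adding to plain benzene. The forecaster thought that the new bond would more than repay what the ring gave up. It concluded that the transition state would be early and look like the reactants. The forecaster expected a long C1-C7 distance at that transition state.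

Energies are gas-phase electronic energy, measured from the isolated molecules. The origin of the energies and structures is OrbMol v2, which is a neural network potential.

The addition shows a barrier that comes to 2.4 kcal/mol. The blind forecast of 2.0 kcal/mol for the barrier lay 0.4 kcal/mol too low. The energy balance of the step comes next, with a reaction energy that comes to -22.4 kcal/mol between the isolated, relaxed molecules of the two sides. The path was followed from one starting conformer.

Now the ring around C1, where the computation returns C1-C3 measuring 1.37 Å at the path's start and a C6-C1 distance of 1.40 Å at the start of the path. Next stand a C1-C3 distance of 1.40 Å in the transition state and a C6-C1 distance of 1.42 Å at the saddle point. The third picture has C1-C3 of length 1.50 Å at the product end of the path and a C6-C1 distance of 1.50 Å at the path's product end.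

That leaves the new bond, and here the optimised structure has C1-C7 measuring 1.54 Å at the end of the path. Set beside it stands a C1-C7 distance of 2.24 Å at the saddle point. The forecast of 2.35 Å for C1-C7 ended up 0.11 Å too long. The potential was fitted to ωB97M-V/def2-TZVPD. To agree with DFT on steps of this kind, the energy of the separated reactants was raised by four tenths of a kcal/mol.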